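The task is to follow the step `C[O:4][C:8][CH2:6]c1cccc(Cl)c1>>C[O:4]/[CH:8]=[CH:6]/c1cccc(Cl)c1` along its path, from the structures to its barrier and the place of its transition state.

Begin with the groups on the reacting atoms. In the reactant `C[O:4][C:8][CH2:6]c1cccc(Cl)c1`, C8 is bonded to two atoms only, O4 and C6, and it carries no hydrogen. O4 bears a methyl group, so C8 carries a methoxy group. C6 bears a phenyl ring with a chlorine atom in the meta position, and it also bears two hydrogens, one of which is H6. In the product `C[O:4]/[CH:8]=[CH:6]/c1cccc(Cl)c1`, C8 is bonded to O4, C6 and the former H6, while C6 bears the ring and one hydrogen. The methyl group, the ring and the chlorine atom are drawn alike on both sides.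

Reading across the drawing, H6-C8 forms and H6-C6 breaks. C6-C8 is drawn single on the left and double on the right, so C6-C8 rises to a double bond. As drawn, from left to right, this step is a 1,2-shift of hydrogen in a singlet carbene.

The structures say which atoms are bonded to which. They leave open the height of the barrier, the place of the transition state and the energy between the two ends. What follows is electronic energy at B3LYP-D3(BJ)/def2-SVP in the gas phase, with each barrier counted from the minimum at the reactant end of the path, wherever nothing else is named. The bond orders are of Wiberg's kind, in the IAO basis.

Take H6 with C8 and C6: at 1% of the stretch of the path in which the bonds change, the electronic energy at B3LYP-D3(BJ)/def2-SVP in the gas phase is 3.5 kcal/mol above the minimum at the reactant end of the path, with H6-C8 at 1.88 Å (bond order 0.06), H6-C6 at 1.13 Å (0.85).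

How high is the barrier? The climb comes out as an 18.5 kcal/mol barrier in electronic energy above the minimum at the reactant end of the path at B3LYP-D3(BJ)/def2-SVP in the gas phase. Beside it stands a 20.2 kcal/mol barrier in electronic energy above the minimum at the reactant end of the path at ωB97M-V/def2-TZVP//B3LYP-D3(BJ)/def2-SVP in the gas phase.

Where does the transition state lie? 56% of the stretch of the path in which the bonds change lies before the transition state.

How far have the bond changes come at that point? Judged by how far the bond changes have come at the transition state, 49% on average (under 40% early, over 60% late), the transition state is central; the per cent of the stretch says where it lies on the way, which is another measure. Along the path the bonds change in one stage.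

Now look again at H6, with H6-C8 and H6-C6 as the two bonds to read: at 75% of the stretch of the path in which the bonds change, the electronic energy at B3LYP-D3(BJ)/def2-SVP in the gas phase is 11.1 kcal/mol above the minimum at the reactant end of the path, with H6-C8 at 1.21 Å (bond order 0.71), H6-C6 at 1.52 Å (0.20).

From the point at 75% of that stretch the energy has 66.6 kcal/mol yet to fall to the minimum at the product end of the path. The step has a reaction energy of -55.5 kcal/mol in electronic energy between the minima at the two ends of the path at B3LYP-D3(BJ)/def2-SVP in the gas phase.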